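In the step `C[S:6][O:4][C@@H:8](c1ccoc1)[C:2]#[CH:3]>>C[S@@:6]([CH:3]=[C:2]=[CH:8]c1ccoc1)=[O:4]`, which bonds change, and where does its barrier stand among the steps of its class?

C3-S6 has to be made and C8-O4 has to be broken. As drawn, from left to right, this step is a [2,3]-sigmatropic rearrangement of a propargylic sulfenate to an allenyl sulfoxide.

The reactant is a sulfenate. S6 carries a methyl group and is joined by a single bond to O4, and O4 is joined by a single bond to C8. C8 is the propargylic carbon and the one stereocentre drawn in the reactant: it bears one hydrogen, a furan ring, O4 and C2. The furan ring has five ring atoms, one of them oxygen, and is attached to C8 through the ring carbon beta to that oxygen. Its bonds are drawn alike on both sides of the reaction. C2 and C3 are the two alkyne carbons: C2 is joined to C8, and C3 is the terminal carbon with one hydrogen. S6 and C3 therefore stand at the two ends of the chain S6, O4, C8, C2, C3. The new bond C3-S6 joins those two ends, and C8-O4 breaks in the same step. Three further bonds change order: C3-C2 drops to a double bond, C2-C8 rises to a double bond and O4-S6 rises to a double bond. At the saddle point the reacting atoms form a ring of five atoms. What is new in the product is the allene C3, C2, C8, with the furan ring on C8 and the sulfinyl sulfur S6 on C3; S6 bears the methyl group and O4 and is the stereocentre drawn there.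

Counted from the reactant at its lowest located minimum: electronic energies, gas phase, geometries from B3LYP-D3(BJ)/def2-SVP throughout. From M06-2X/def2-TZVP to ωB97M-V/def2-TZVP this step's barrier goes from 23.7 kcal/mol to 22.6 kcal/mol: by -1.1 kcal/mol. The 65 steps of its class computed alike show -1.8 kcal/mol in the median for that change, eight of ten between -2.5 kcal/mol and -1.5 kcal/mol: this step lies over the upper end of that span. A next step of this class computed alike: its barrier at M06-2X/def2-TZVP plus the class's median, give or take 0.7 kcal/mol, is what to expect at ωB97M-V/def2-TZVP: it held in eight of ten or more of these steps. On this step itself 23.7 kcal/mol with the median added gives 21.9 kcal/mol, 0.7 kcal/mol from the 22.6 kcal/mol at ωB97M-V/def2-TZVP: within that allowance; that allowance is the span's longer side: a step can lie beyond the nearer end of the span and within the allowance; with nothing added the two barriers lie 1.1 kcal/mol apart; this step is one of the 65 steps counted.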